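The question is this: for the step `CCO[C:11](/[CH:10]=[CH:9]\[CH:8]=[CH2:3])=[CH:6]/[CH:2]=[CH2:7]>>CCO[C:11]1=[CH:10]/[CH:9]=[CH:8]\[CH2:3][CH2:7]/[CH:2]=[CH:6]\1`, how high is the barrier at each level of theory applied to it, and by how much do those barriers differ?

Start at the reacting atoms. C3 and C7 are the two methylene ends of an open chain of eight carbon atoms, and each carries only hydrogens. The one substituent on the chain is the ethoxy group on C11. From C7 the path to that carbon runs through C2 and C6, and from C3 it runs through C8, C9 and C10. As drawn, four double bonds stand along the chain, at C3-C8, C9-C10, C11-C6 and C2-C7. The new bond C3-C7 forms between the two ends, so a ring of eight carbon atoms closes. C8-C9 rises to a double bond, and so do C10-C11 and C6-C2. C3-C8, C9-C10, C11-C6 and C2-C7 each drop to a single bond.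

As drawn, from left to right, this step is an 8 pi electrocyclic ring closure of an octatetraene. The barrier is counted from the lowest conformer of the tetraene; the reactant end of the computed path is a coiled form of the chain that lies above that conformer, so a height counted from that end is smaller and is not the barrier of the reaction.

The saddle point and the minima on both sides were optimised at B3LYP-D3(BJ)/def2-SVP in the gas phase, and each other level here is a single point on those structures. What does the level of the optimisation give, what reaction energy stands beside its barrier, and what do the single points give? Unless something else is named, an energy here is an electronic energy at B3LYP-D3(BJ)/def2-SVP in the gas phase and a barrier is counted from the reactant at its lowest located minimum.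

For the step as optimised, the calculation finds a 14.8 kcal/mol barrier at B3LYP-D3(BJ)/def2-SVP in the gas phase, in electronic energy, above the reactant at its lowest located minimum. Beside it stands a -11.9 kcal/mol reaction energy at B3LYP-D3(BJ)/def2-SVP in the gas phase, in electronic energy, between the reactant and the product, each at its lowest located minimum.

The next level to take is M06-2X/6-311+G(d,p). Its single points give a 16.9 kcal/mol barrier at M06-2X/6-311+G(d,p)//B3LYP-D3(BJ)/def2-SVP in the gas phase, in electronic energy, above the reactant at its lowest located minimum. The two ends of the step are then separated by a -14.8 kcal/mol reaction energy at M06-2X/6-311+G(d,p)//B3LYP-D3(BJ)/def2-SVP in the gas phase, in electronic energy, between the reactant and the product, each at its lowest located minimum. Going from B3LYP-D3(BJ)/def2-SVP to M06-2X/6-311+G(d,p)//B3LYP-D3(BJ)/def2-SVP, in electronic energy in the gas phase, raises the barrier, counted from the reactant at its lowest located minimum, by 2.1 kcal/mol.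

The remaining level is ωB97M-V/def2-TZVP, with another functional and another basis set. On the same structures, its single points yield an 18.2 kcal/mol barrier at ωB97M-V/def2-TZVP//B3LYP-D3(BJ)/def2-SVP in the gas phase, in electronic energy, above the reactant at its lowest located minimum. The two ends of the step are here separated by a -15.7 kcal/mol reaction energy at ωB97M-V/def2-TZVP//B3LYP-D3(BJ)/def2-SVP in the gas phase, in electronic energy, between the reactant and the product, each at its lowest located minimum. Going from B3LYP-D3(BJ)/def2-SVP to ωB97M-V/def2-TZVP//B3LYP-D3(BJ)/def2-SVP, in electronic energy in the gas phase, raises the barrier, counted from the reactant at its lowest located minimum, by 3.4 kcal/mol.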